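I start with what is drawn. The reactant is `C[c:1]1[cH:2][nH:6]c(N)[cH:5]1`, a five-membered ring with one ring nitrogen, N6, which carries a hydrogen. C1 carries the methyl group. C5 sits next to C1 and carries H5. On the other side of C5 stands the ring carbon with the amino group. C2 sits between C1 and N6 and carries a hydrogen of its own.

Now the product, `C[C@@H:1]1[C-:5]=C(N)[NH:6][CH+:2]1`. H5 has moved one position along the ring. C5-H5 breaks. C1-H5 forms. C1 now holds four single bonds, among them the methyl group and the former H5. C5 is drawn with a negative charge and C2 with a positive charge. H5, C5 and C1 are the reacting atoms, so the transition state holds a ring of three atoms. There is no second molecule to carry the hydrogen across.

What would one expect from this alone? The forecaster reasoned that the product gives up the conjugated circuit of the ring and separates charge, so it should lie high above the reactant. The forecaster argued that a hydrogen bridging two neighbouring ring carbons should be costly in itself, and it reasoned that the cost of breaking up the ring would come on top. From the high-lying product it expected a transition state that would look like the product. The forecaster pictured H5 bridging C1 and C5, with the old bond and the new one expected to change in concert. It also expected a single passage over one saddle, and it thought there would be no hidden intermediate.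

Now I walk the path. I fix my conventions once: the level is B3LYP-D3(BJ)/def2-SVP in the gas phase and the energies are given in electronic energy, unless something else is named; a barrier is counted from the minimum at the reactant end of the path. Also, charges are IAO charges and bond orders are Wiberg bond orders in the IAO basis.

I go to the top of the path and look at where H5 stands between its two carbons. There, 63% into the stretch of the path in which the bonds change, the electronic energy at B3LYP-D3(BJ)/def2-SVP in the gas phase stands at 81.9 kcal/mol above the minimum at the reactant end of the path; C1-H5 is 1.18 Å long (bond order 0.63), C5-H5 is 1.54 Å long (0.23). This is the saddle point, and the calculation gives a barrier of 81.9 kcal/mol in electronic energy above the minimum at the reactant end of the path at B3LYP-D3(BJ)/def2-SVP in the gas phase. With the second functional on the same geometry, the calculation gives a barrier of 80.1 kcal/mol in electronic energy above the minimum at the reactant end of the path at ωB97M-V/def2-TZVP//B3LYP-D3(BJ)/def2-SVP in the gas phase. On the height: the blind forecast of 68.0 kcal/mol for the barrier in electronic energy above the minimum at the reactant end of the path at B3LYP-D3(BJ)/def2-SVP in the gas phase came out 13.9 kcal/mol too low.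

Where on the path is this saddle? On its position: the blind forecast that the transition state would be late holds: judged by how far the bond changes have come, the transition state is late.

Next I look at the two bonds to H5 side by side. The calculation says that at the transition state, C5-H5 and C1-H5 are about equally far along. On the sequence: the blind forecast that the two bonds would change together along the path is left without a verdict here.

Then I move on to the product end and ask where H5 has settled and what the energy is there. The calculation shows that 97% into the stretch of the path in which the bonds change, the electronic energy at B3LYP-D3(BJ)/def2-SVP in the gas phase stands at 79.9 kcal/mol above the minimum at the reactant end of the path; C1-H5 is 1.13 Å long (bond order 0.80), C5-H5 is 1.91 Å long (0.06).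

One question is left, the number of stages between the two ends. On the shape of the path: the blind forecast that the path would run in one stage holds: the path runs in one stage.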